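What do people mean by "the barrier" of this hydrogen shift, when several different numbers get quoted for it?

Let us start with the drawing, `FC(F)(F)/[C:2](=[CH:6]/[C:1](F)=[CH2:4])[CH3:5]>>FC(F)(F)[C:2](/[CH:6]=[C:1](/F)[CH3:4])=[CH2:5]`, and with the groups around the reacting atoms. C2 carries the trifluoromethyl group and the methyl carbon C5, and H5 is one of the hydrogens of that methyl group. C2 is double-bonded to C6, which carries one hydrogen. Next along the chain stands C1, which bears a fluorine and is double-bonded to the methylene end C4. Comparing the two sides of the arrow, H5-C5 breaks and H5-C4 forms. C5-C2 and C6-C1 rise to double bonds, while C2-C6 and C1-C4 drop to single bonds. The product is `[CH2:5]=[C:2](/[CH:6]=[C:1](\[CH3:4])F)C(F)(F)F`, with the methyl group now at C4, beside the fluorine-bearing C1.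

As drawn, from left to right, this step is a [1,5]-sigmatropic hydrogen shift.

Before any calculation, one would expect the following from the structures. The forecaster reasoned that a strong carbon-hydrogen bond would be only partly made at the saddle point. It expected an extra cost for bringing the diene out of its extended lowest minimum into a cisoid arrangement. The forecaster thought the trifluoromethyl group and the fluorine would perturb the parent barrier only slightly. For the energy of the whole step, the forecaster reasoned that the substitution of the double bonds was balanced on the two sides. It judged fluorine beside a methyl group favourable and expected a product slightly more stable than the reactant.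

Now to your question, which needs a convention first. Unless something else is named, an energy here is an electronic energy at ωB97M-V/def2-TZVP on geometries from B3LYP-D3(BJ)/def2-SVP in the gas phase and a barrier is counted from the reactant at its lowest located minimum. With that in place, the saddle point sits at a 39.7 kcal/mol barrier at ωB97M-V/def2-TZVP//B3LYP-D3(BJ)/def2-SVP in the gas phase, in electronic energy, above the reactant at its lowest located minimum. The blind forecast of 36.0 kcal/mol for the barrier in electronic energy above the reactant at its lowest located minimum at ωB97M-V/def2-TZVP//B3LYP-D3(BJ)/def2-SVP in the gas phase lies 3.7 kcal/mol under the calculated value.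

Next comes the place where the count begins. The path has a starting point of its own, and from there the climb comes out as a 38.8 kcal/mol barrier at ωB97M-V/def2-TZVP//B3LYP-D3(BJ)/def2-SVP in the gas phase, in electronic energy, above the minimum at the reactant end of the path.

Now keep the geometries and change the method. On the geometries optimised at B3LYP-D3(BJ)/def2-SVP, the saddle point's and those of the minima on both sides, the barrier in electronic energy above the reactant at its lowest located minimum in the gas phase comes to 37.3 kcal/mol at B3LYP-D3(BJ)/def2-SVP, 40.0 kcal/mol at M06-2X/def2-TZVP, 39.0 kcal/mol at ωB97X-D/6-311+G(d,p), 38.5 kcal/mol at ωB97X-D/def2-SVP and 39.7 kcal/mol at ωB97M-V/def2-TZVP. Each method can also be set beside the one that made the geometries. From B3LYP-D3(BJ)/def2-SVP to M06-2X/def2-TZVP//B3LYP-D3(BJ)/def2-SVP the barrier, counted from the reactant at its lowest located minimum, rises by 2.7 kcal/mol; both barriers are in electronic energy in the gas phase. Likewise, from B3LYP-D3(BJ)/def2-SVP to ωB97X-D/6-311+G(d,p)//B3LYP-D3(BJ)/def2-SVP the barrier, counted from the reactant at its lowest located minimum, rises by 1.7 kcal/mol; both barriers are in electronic energy in the gas phase. And from B3LYP-D3(BJ)/def2-SVP to ωB97X-D/def2-SVP//B3LYP-D3(BJ)/def2-SVP the barrier, counted from the reactant at its lowest located minimum, rises by 1.2 kcal/mol; both barriers are in electronic energy in the gas phase.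

That leaves the question of where the step leads. The step shows a -0.4 kcal/mol reaction energy at B3LYP-D3(BJ)/def2-SVP in the gas phase, in electronic energy, between the minima at the two ends of the path. The path has a -0.7 kcal/mol reaction energy at ωB97M-V/def2-TZVP//B3LYP-D3(BJ)/def2-SVP in the gas phase, in electronic energy, between the minima at the two ends of the path. The calculation finds a 0.3 kcal/mol reaction energy at ωB97M-V/def2-TZVP//B3LYP-D3(BJ)/def2-SVP in the gas phase, in electronic energy, between the reactant and the product, each at its lowest located minimum. The blind forecast of -1.5 kcal/mol for the reaction energy in electronic energy between the reactant and the product, each at its lowest located minimum at ωB97M-V/def2-TZVP//B3LYP-D3(BJ)/def2-SVP in the gas phase lies 1.8 kcal/mol under the calculated value and counts as a hit.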